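Two bonds have to be made in `c1ccc([C:3]#[N+:9][CH2-:2])cc1.[CH:6]#[CH:7]>>c1ccc([C:3]2=[N:9][CH2:2][CH:7]=[CH:6]2)cc1`: C3-C6 and C2-C7. The drawing marks no bond as broken. In `[CH2-:2][N+:9]#[C:3]c1ccccc1`, C3 carries the phenyl ring and is triply bonded to N9, which bears the formal positive charge, while C2 is the methylene end on N9 and bears the formal negative charge. C6 and C7 are the two carbons of `[CH:6]#[CH:7]`, and C6-C7 is drawn triple there and double in `[CH:7]1=[CH:6][C:3](c2ccccc2)=[N:9][CH2:2]1`, where C3-N9 has also dropped from triple to double. The new ring has five atoms, C3, C6, C7, C2 and N9, and neither N9 nor C2 carries a formal charge in it. The step drawn here, read from left to right, is a 1,3-dipolar cycloaddition of a nitrile ylide to an alkyne.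

The saddle point and the minima on both sides were optimised at B3LYP-D3(BJ)/def2-SVP, and each further level is a single point on those structures. How high is the barrier of this step, and how far does the number differ from one level to another on the same structures? Here the level is B3LYP-D3(BJ)/def2-SVP in the gas phase, energies are told in electronic energy and a barrier is measured from the separated molecules, save where something else is named. For the level of the optimisation, the calculation gives a barrier that comes to 4.8 kcal/mol above the separated molecules, in electronic energy at B3LYP-D3(BJ)/def2-SVP in the gas phase. The whole step carries a reaction energy that comes to -95.3 kcal/mol between the separate, relaxed molecules of the two sides, in electronic energy at B3LYP-D3(BJ)/def2-SVP in the gas phase.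

The first single point keeps the functional of the optimisation and takes another basis set, B3LYP-D3(BJ)/6-31G(d). Its climb is a barrier that comes to 3.6 kcal/mol above the separated molecules, in electronic energy at B3LYP-D3(BJ)/6-31G(d)//B3LYP-D3(BJ)/def2-SVP in the gas phase. The step as a whole comes out with a reaction energy that comes to -99.4 kcal/mol between the separate, relaxed molecules of the two sides, in electronic energy at B3LYP-D3(BJ)/6-31G(d)//B3LYP-D3(BJ)/def2-SVP in the gas phase. With B3LYP-D3(BJ)/def2-SVP as the reference, B3LYP-D3(BJ)/6-31G(d)//B3LYP-D3(BJ)/def2-SVP gives a barrier, counted from the separated molecules, that is 1.2 kcal/mol lower, in electronic energy in the gas phase.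

A second functional enters on that same basis set, as M06-2X/6-31G(d). This single point yields a barrier that comes to 5.8 kcal/mol above the separated molecules, in electronic energy at M06-2X/6-31G(d)//B3LYP-D3(BJ)/def2-SVP in the gas phase. Between the two sides it has a reaction energy that comes to -101.7 kcal/mol between the separate, relaxed molecules of the two sides, in electronic energy at M06-2X/6-31G(d)//B3LYP-D3(BJ)/def2-SVP in the gas phase. With B3LYP-D3(BJ)/def2-SVP as the reference, M06-2X/6-31G(d)//B3LYP-D3(BJ)/def2-SVP moves the barrier, counted from the separated molecules, by no more than 1.0 kcal/mol, in electronic energy in the gas phase: the two values count as about the same.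

Keeping that functional and changing the basis set leads to M06-2X/def2-TZVP. The saddle point now stands at a barrier that comes to 7.6 kcal/mol above the separated molecules, in electronic energy at M06-2X/def2-TZVP//B3LYP-D3(BJ)/def2-SVP in the gas phase. For the overall step there is a reaction energy that comes to -93.7 kcal/mol between the separate, relaxed molecules of the two sides, in electronic energy at M06-2X/def2-TZVP//B3LYP-D3(BJ)/def2-SVP in the gas phase. With B3LYP-D3(BJ)/def2-SVP as the reference, M06-2X/def2-TZVP//B3LYP-D3(BJ)/def2-SVP gives a barrier, counted from the separated molecules, that is 2.8 kcal/mol higher, in electronic energy in the gas phase.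

The third functional appears with two basis sets, beginning with ωB97X-D/def2-SVP, which uses the basis set of the optimisation. Here the calculation arrives at a barrier that comes to 7.0 kcal/mol above the separated molecules, in electronic energy at ωB97X-D/def2-SVP//B3LYP-D3(BJ)/def2-SVP in the gas phase. The full step has a reaction energy that comes to -102.7 kcal/mol between the separate, relaxed molecules of the two sides, in electronic energy at ωB97X-D/def2-SVP//B3LYP-D3(BJ)/def2-SVP in the gas phase. With B3LYP-D3(BJ)/def2-SVP as the reference, ωB97X-D/def2-SVP//B3LYP-D3(BJ)/def2-SVP gives a barrier, counted from the separated molecules, that is 2.2 kcal/mol higher, in electronic energy in the gas phase.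

The remaining single point is ωB97X-D/def2-TZVP. It places the saddle point at a barrier that comes to 8.1 kcal/mol above the separated molecules, in electronic energy at ωB97X-D/def2-TZVP//B3LYP-D3(BJ)/def2-SVP in the gas phase. The two sides of the step are separated by a reaction energy that comes to -97.5 kcal/mol between the separate, relaxed molecules of the two sides, in electronic energy at ωB97X-D/def2-TZVP//B3LYP-D3(BJ)/def2-SVP in the gas phase. With B3LYP-D3(BJ)/def2-SVP as the reference, ωB97X-D/def2-TZVP//B3LYP-D3(BJ)/def2-SVP gives a barrier, counted from the separated molecules, that is 3.3 kcal/mol higher, in electronic energy in the gas phase.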